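What sits on the reacting atoms in `C/[N:7]=[C:9](\C)[O:3][c:2]1ccccc1F>>C[N:7]([C:9](C)=[O:3])[c:2]1ccccc1F`: C2 is a carbon of a benzene ring, and the ring carbon next to it carries a fluorine; N7 carries a methyl group; C9 carries a second methyl group. As drawn, from left to right, this step is a Chapman rearrangement.

The reactant is an aryl imidate. Its chain runs from the ring through C2 to O3, on to C9, and across a double bond to N7. C9 holds O3 by a single bond, N7 by a double bond, and its methyl group. The slashes in the drawing place the methyl group on N7 on the same side of that double bond as the methyl group on C9, and so across from O3. O3 has two neighbours, C2 and C9. N7 also has two neighbours, its methyl group and C9. The benzene ring is six-membered and has four ring hydrogens.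

Four bonds change. C2-N7 forms, between two atoms that share no bond in the reactant. C2-O3 breaks, and the ring passes from oxygen to nitrogen, attached through C2 on both sides. O3-C9 rises to a double bond. C9-N7 drops to a single bond. Both sides hold the same atoms, one molecule on the left and one on the right.

The product `C[C:9](=[O:3])[N:7](C)[c:2]1ccccc1F` is a tertiary amide: N7 now bears three carbons, namely its methyl group, C2 and C9, and C9 is a carbonyl carbon with O3 as its oxygen. The fluorine now sits on the ring carbon next to the carbon that bears nitrogen.

On geometries from B3LYP-D3(BJ)/def2-SVP throughout: electronic energies in the gas phase, with barriers from the reactant at its lowest located minimum. The barrier of this step: 40.7 kcal/mol at B3LYP-D3(BJ)/def2-SVP; 40.5 kcal/mol at B3LYP-D3(BJ)/def2-TZVP; the move, -0.2 kcal/mol. Over 117 steps of the class, computed alike, that change has a median of -0.5 kcal/mol; its middle eight tenths run from -1.8 kcal/mol to +0.1 kcal/mol: this step lies inside that span. A small median move, -0.5 kcal/mol: what counts on a next step of this class computed alike is the allowance, 1.3 kcal/mol around the barrier at B3LYP-D3(BJ)/def2-SVP with the median added: it held in eight of ten or more of these steps. This step's own sum, 40.2 kcal/mol, misses its barrier at B3LYP-D3(BJ)/def2-TZVP by 0.3 kcal/mol: within the allowance; with nothing added the two barriers lie 0.2 kcal/mol apart; this step is one of the 117 steps counted.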